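Let us begin with what the forecaster could see: the structures, the bonds that change, the level and the medium, and no number from the calculation. We put the step on the board: `O=C1[C@H](C[C@H](CC#C)O1)n1cccc1/[C:2](=[NH+:4]/c1ccc(cc1)OC)C.[nH:8]1cc[cH:7][c:1]1C.O(P(Oc1ccccc1)(=O)[O-])c1ccccc1>>[NH:4]([C@@:2](C)([C@H:7]1[C:1](=[NH+:8]C=C1)C)c1n([C@@H]2C(=O)O[C@@H](CC#C)C2)ccc1)c1ccc(OC)cc1.[O-]P(Oc1ccccc1)(=O)Oc1ccccc1`. As drawn, the step is an addition of an indole or pyrrole to an iminium ion, with a phosphate beside both.

Let us read the drawing together. In the substrate, C2 carries a methyl group and a pyrrole ring and is double-bonded to N4. N4 bears the positive charge, a hydrogen and a methoxy-substituted aryl group. In the other reactant, a pyrrole, C1 bears the methyl group, C7 is the ring carbon next to it, and N8 carries a hydrogen. The diphenyl phosphate stands on both sides as the anion. Between the two drawings the C2-C7 bond forms, C2-N4 drops to a single bond, C7-C1 turns into a single bond and C1-N8 rises to a double bond. The product has its positive charge on N8.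

Now we follow the forecaster's reasoning. The forecaster reasoned that a ketimine carbon turning into a quaternary centre should resist attack. It thought the attached pyrrole ring and the methoxy-bearing aryl group would delocalize the charge of the iminium. The forecaster assumed the anion would anchor at N4 and lower the electrophilicity. It argued that the nucleophile would attack through its less reactive ring position. The forecaster expected the methyl group on C1 to help with the developing cation. It also expected help from the phosphate, which could shift toward the hydrogen on N8. The forecaster pictured a fairly late transition state. It expected the forming C2-C7 bond to be shorter than in an early one and longer than a full single bond.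

Now the energies. Barriers count from the minimum at the start of the path, as gas-phase electronic energy, unless said otherwise; at the reactant end the molecules form one complex. The source of the structures and energies is the neural network potential OrbMol v2. How high is the climb? We write down a barrier of 32.5 kcal/mol. The blind guess of 16.0 kcal/mol for the barrier lay 16.5 kcal/mol too low. Across the whole step we note a reaction energy of 16.9 kcal/mol, between the two end minima, with the products still together as an ion pair. The path started from one starting conformer.

What do the bonds look like at the saddle point? A word on the yardstick comes in here: the bond orders are Wiberg's, from GFN2-xTB. At the new carbon-carbon contact and its neighbour we read a C2-C7 bond order of 0.46 in the transition state, beside a C2-N4 bond order of 1.24. Inside the pyrrole ring we find a C7-C1 bond order of 1.21, beside a C1-N8 bond order of 1.44.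

Now the length of the new bond. The finished bond comes with C2-C7 measuring 1.58 Å in the path's last minimum. The saddle point shows C2-C7 of length 2.00 Å in the transition state. The guess of 2.05 Å for C2-C7 was 0.05 Å too long. The potential was fitted to ωB97M-V with def2-TZVPD. The energy of the saddle point was raised by four tenths of a kcal/mol, a correction fitted to DFT on related steps.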